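The bond to be made in `N/[C:8](=[CH:2]/[NH2:1])[CH:9](N)[CH3:5]>>[H]/[N:1]=[CH:2]/[C:8](N)=[CH:9]/N.[CH4:5]` is C5-H1, and the bonds to be broken are N1-H1 and C5-C9. A class here gathers steps in which the same bonds change; in this step a carbon-hydrogen bond forms, a carbon-carbon bond breaks, a hydrogen-nitrogen bond breaks, a carbon-carbon single bond becomes a double bond, a carbon-nitrogen single bond becomes a double bond and a carbon-carbon double bond becomes a single bond; its fellow members are steps that start from one molecule, from a public data set, recomputed here. Of a structure only the changing bonds, and which of them have an atom in common, decide on membership; 9 non-hydrogen atoms is the largest member's size.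

What does the reactant carry at these atoms? The reactant `[CH3:5][CH:9](N)/[C:8](N)=[CH:2]\[NH2:1]` is an open chain of four carbons: C2, C8, C9 and the methyl carbon C5. C2 carries one hydrogen and the amino group of N1, and H1 is one of the two hydrogens on N1. C8 carries an amino group and is joined to C2 by a double bond. C9 carries one hydrogen, an amino group and the methyl group of C5, and is joined to C8 by a single bond.

Where does H1 go? H1 passes from N1 to C5, and C5 parts from C9. At the saddle point the reacting atoms N1, C2, C8, C9, C5 and H1 form a ring of six atoms.

What becomes of the bonds between N1 and C9? C2-N1 rises to a double bond, C2-C8 drops to a single bond and C8-C9 rises to a double bond.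

What comes out? The products are methane, `[CH4:5]`, which holds the new C5-H1 bond, and `[H]/[N:1]=[CH:2]/[C:8](N)=[CH:9]/N`, in which N1 bears one hydrogen, C2 one hydrogen, C8 an amino group, and C9 one hydrogen and an amino group.

Counted from the minimum at the reactant end of the path: electronic energies, gas phase, geometries from B3LYP-D3(BJ)/def2-SVP throughout.

The barrier of this step: 47.6 kcal/mol at B3LYP-D3(BJ)/def2-SVP; 56.1 kcal/mol at ωB97M-V/def2-TZVP; the move, +8.5 kcal/mol. Of its class 30 steps are computed alike: for them that move has a median of +6.8 kcal/mol, and eight of ten lie between +3.5 kcal/mol and +9.2 kcal/mol: this step lies inside that span. For a next step of this class computed alike, add the class's median to its barrier at B3LYP-D3(BJ)/def2-SVP and allow 3.3 kcal/mol either way for the barrier at ωB97M-V/def2-TZVP: in the class itself that held for eight of ten or more of the steps. Left as it stands, this step's 47.6 kcal/mol at B3LYP-D3(BJ)/def2-SVP lies 8.5 kcal/mol from its barrier at ωB97M-V/def2-TZVP; adding the median gives 54.4 kcal/mol and leaves 1.7 kcal/mol: within the allowance. This step is itself among the 30 steps counted.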